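Question: what does "the barrier" mean for the addition of `C=CC#[N+][O-]` to `CO/C=C/[N+](=O)[O-]`, and how does its value depend on the kind of energy quoted?

Read the structures as drawn. In `C=C[C:9]#[N+:6][O-:8]` the carbon C9 carries a vinyl group and is joined to N6, which bears the formal positive charge, while O8 bears the negative one. In `CO/[CH:1]=[CH:3]/[N+](=O)[O-]` the alkene carbon C1 carries a methoxy group and its neighbour C3 carries a nitro group. C9-C1 forms and O8-C3 forms, and the product `C=C[C:9]1=[N:6][O:8][C@H:3]([N+](=O)[O-])[C@H:1]1OC` holds a ring of five atoms. C1-C3 drops to a single bond, and C9-N6 drops from a triple to a double bond.

The forecaster reasoned that the vinyl group on the dipole would stabilise the reactant side and add somewhat to the barrier. It reasoned that the methoxy and nitro groups, conjugated through the alkene, would stabilise the reactants as well. Additions of this class were nonetheless expected to be facile, so the forecaster judged that the barrier should sit in the middle of the range it thought usual for them. For the reaction energy, the forecaster argued that trading pi bonds for sigma bonds should release much energy, and that the loss of conjugation in both partners would diminish this release somewhat.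

A convention comes before any value: unless something else is named, an energy here is an electronic energy at ωB97M-V/def2-TZVP on geometries from B3LYP-D3(BJ)/def2-SVP in the gas phase, and a barrier is counted from the separated molecules. For the saddle point, whose reacting atoms form a ring of five, the calculation gives a barrier of 17.5 kcal/mol in electronic energy above the separated molecules at ωB97M-V/def2-TZVP//B3LYP-D3(BJ)/def2-SVP in the gas phase. On the height of this climb: the blind forecast of 12.5 kcal/mol for the barrier in electronic energy above the separated molecules at ωB97M-V/def2-TZVP//B3LYP-D3(BJ)/def2-SVP in the gas phase came out 5.0 kcal/mol too low. The blind forecast of -43.0 kcal/mol for the reaction energy in electronic energy between the separate, relaxed molecules of the two sides at ωB97M-V/def2-TZVP//B3LYP-D3(BJ)/def2-SVP in the gas phase came out 0.5 kcal/mol too high, which counts as a hit.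

Now the kinds of energy. Zero-point energy is the vibrational energy that a molecule keeps even in its lowest vibrational state. Including it, going from electronic energy to electronic energy with zero-point energy at B3LYP-D3(BJ)/def2-SVP in the gas phase moves the barrier, counted from the separated molecules, by 0.6 kcal/mol, which counts as about the same. The thermal step comes next: going from electronic energy to enthalpy at B3LYP-D3(BJ)/def2-SVP in the gas phase moves the barrier, counted from the separated molecules, by 0.0 kcal/mol, which counts as about the same. With the free energy the same saddle point shows a barrier of 31.1 kcal/mol in free energy (harmonic, 1 atm) above the separated molecules at ωB97M-V/def2-TZVP//B3LYP-D3(BJ)/def2-SVP in the gas phase. When the low modes are treated after Grimme, the result is a barrier of 31.5 kcal/mol in free energy (low modes after Grimme, 1 atm) above the separated molecules at ωB97M-V/def2-TZVP//B3LYP-D3(BJ)/def2-SVP in the gas phase. Changing the standard state with the harmonic treatment leads to a barrier of 29.2 kcal/mol in free energy (harmonic, 1 M) above the separated molecules at ωB97M-V/def2-TZVP//B3LYP-D3(BJ)/def2-SVP in the gas phase, and changing both settings leaves a barrier of 29.6 kcal/mol in free energy (low modes after Grimme, 1 M) above the separated molecules at ωB97M-V/def2-TZVP//B3LYP-D3(BJ)/def2-SVP in the gas phase.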